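`O=c1o[cH:8][c:3](Cl)[cH:9][cH:5]1.CC(=O)[C:6]#[CH:1]`

You start with the bonds: which ones between C1, C5, C6 and C8 have to be made, and which broken, in `O=c1o[cH:8][c:3](Cl)[cH:9][cH:5]1.CC(=O)[C:6]#[CH:1]>>CC(=O)[C:6]1=[CH:1][C@H:5]2C(=O)O[C@@H:8]1[C:3](Cl)=[CH:9]2`? As drawn, from left to right, this step is a Diels-Alder reaction of a 2-pyrone with an alkyne. What is new? C5-C1 forms and C8-C6 forms, and no pair of atoms comes apart. What do you have on the left? The pyrone is a six-membered ring of five carbons and one oxygen, and its partner is an alkyne with C1 and C6 as the triply bonded carbons. What do you have on the right? You have one molecule, a bicycle with C5 and C8 as its bridgeheads and three two-atom bridges between them: C1-C6, C9-C3, and the carbonyl carbon with the ring oxygen. And the bonds that were already there? Draw the pyrone with localised bonds: C5-C9 and C3-C8 are double, and C9-C3 is single. In the product C5-C9 drops to a single bond, C3-C8 drops to a single bond, and C9-C3 rises to a double bond, while C1-C6 is a double bond. What sits at the reacting atoms? C5 carries a hydrogen and the carbonyl carbon, C8 a hydrogen and the ring oxygen, C1 a hydrogen, and C6 an acetyl group. The chlorine stands on C3, bonded to C8. One set of geometries, optimised at B3LYP-D3(BJ)/def2-SVP, serves both levels; each reaction energy is taken between the separate, relaxed molecules of the two sides; all energies are electronic energies in the gas phase. For this step the calculation gives a reaction energy of -45.7 kcal/mol at B3LYP-D3(BJ)/def2-SVP and of -38.7 kcal/mol at B3LYP-D3(BJ)/def2-TZVP, a shift of +7.0 kcal/mol. For this class (389 counted steps), shifts run from +6.3 kcal/mol to +8.0 kcal/mol in eight cases of ten, with a median of +7.0 kcal/mol; among those counted, this step lies inside that span. With a further step of this class in hand, the reaction energy at B3LYP-D3(BJ)/def2-TZVP is estimated as the one at B3LYP-D3(BJ)/def2-SVP plus 7.0 kcal/mol, usually to within 1.0 kcal/mol (how far that span reaches from its median); what the margin covers is the shift's spread among the counted steps, not the error of either level. Worked on this step, -45.7 kcal/mol plus 7.0 kcal/mol makes -38.7 kcal/mol: the value at B3LYP-D3(BJ)/def2-TZVP, to the tenth.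

How often such an estimate holds was counted on some computed cases of the class; for further cases it may hold less often.

On the same geometries the more reliable ωB97M-V/def2-TZVP gives this step a reaction energy of -47.0 kcal/mol.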